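`C[Se@:6](=[O:4])[C:1](C)(C(CC#N)CC#N)[CH3:5]`

The bonds of this step change in a ring of five atoms at the saddle point, Se6, C1, C5, H5 and O4, and the step is drawn as `C[Se@:6](=[O:4])[C:1](C)(C(CC#N)CC#N)[CH3:5]>>C[Se:6][OH:4].C[C:1](C(CC#N)CC#N)=[CH2:5]`. The step drawn here, read from left to right, is a selenoxide syn elimination.

What is the reactant? It is a single molecule, a selenoxide with a stereocentre at Se6. Se6 bears a methyl group, the doubly bonded O4 and the carbon C1. O4 has no hydrogen in the reactant.

What surrounds C1? Its four neighbours are Se6, the methyl carbon C5, another methyl group and a methine carbon. That methine carbon holds two cyanomethyl arms. H5 is one of the three hydrogens on C5.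

Which bonds change at the oxygen end of the ring? H5-O4 forms and H5-C5 breaks. Se6-O4 drops to a single bond.

Which bonds change at the carbon end? C1-Se6 breaks, and C5-C1 rises to a double bond.

What is new in the two products? The selenium product is a selenenic acid, with O4 as a hydroxyl oxygen on Se6. The carbon product is an alkene with C5 as its methylene end.

In this class one molecule passes through the saddle point; level, geometries and harmonic frequencies: B3LYP-D3(BJ)/def2-SVP; an ideal gas, 298.15 K, 1 atm; barriers count from the reactant at its lowest located minimum. A Gibbs free energy of activation adds to the electronic barrier the changes in zero-point energy, thermal enthalpy and, times minus the temperature, entropy. -3.3 kcal/mol: that is the correction of this step, whose barrier is 14.3 kcal/mol in electronic energy and 11.0 kcal/mol in free energy. 158 steps counted for the class: a median correction of -3.6 kcal/mol, four in five between -4.4 kcal/mol and -2.9 kcal/mol; this step's correction lies inside that range. The electronic barrier of a further step, lowered by 3.6 kcal/mol, estimates the barrier in free energy; the margin, 0.8 kcal/mol, was enough for at least four in five counted steps. 14.3 kcal/mol less 3.6 kcal/mol leaves 10.7 kcal/mol; computed: 11.0 kcal/mol; the gap, 0.3 kcal/mol, lies inside the margin. This step's electronic barrier is better taken from ωB97M-V/def2-TZVP, which on the same geometries gives 22.9 kcal/mol.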